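`[N-:8]=[N+:1]=[O:6].CC(C)C[CH:4]=[CH2:3]>>CC(C)C[C@H:4]1[O:6][N:1]=[N:8][CH2:3]1`

`[N-:8]=[N+:1]=[O:6].C[Si](C)(C)O[CH:4]=[CH2:3]>>C[Si](C)(C)O[C@@H:4]1[O:6][N:1]=[N:8][CH2:3]1`

Read from left to right, both reactions drawn here are of one class: each is a 1,3-dipolar cycloaddition of nitrous oxide to an alkene.

What stays the same in both: nitrous oxide is one partner, an open chain of three atoms, N8, N1, O6, with the formal positive charge on N1 and the formal negative charge on N8. The other partner is a terminal alkene with its double bond between C3 and C4. C3 is the methylene end, carrying two hydrogens; C4 carries one hydrogen and the substituent. Two bonds form, O6-C4 and N8-C3. C4-C3 drops to a single bond, and O6-N1 drops to a single bond as well. The nitrogen-nitrogen link is drawn double on both sides of the arrow, and the product carries no formal charges. The changed group sits directly on C4, an atom of the new O6-C4 bond, and C3 carries no substituent. In the isobutyl member C4 holds a methylene carbon leading on to a branching carbon with two methyls. In the trimethylsiloxy member C4 holds an oxygen, and that oxygen holds a silicon with three methyls. Each product is a five-membered ring of C4, O6, N1, N8 and C3, with the group still on C4; in the trimethylsiloxy member's product C4 bears two oxygens.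

Every barrier below is an electronic energy in the gas phase; for either member a barrier is the height above the separated molecules; the geometries come from B3LYP-D3(BJ)/def2-SVP for both levels; gaps of 1.0 kcal/mol or less are left uncalled.

For the isobutyl member the barrier at B3LYP/def2-SVP is 27.0 kcal/mol, for the trimethylsiloxy member it is 25.4 kcal/mol: the trimethylsiloxy member has the lower one, by 1.6 kcal/mol.

At B3LYP-D3(BJ)/def2-SVP the calculation gives 22.4 kcal/mol for the isobutyl member and 20.0 kcal/mol for the trimethylsiloxy member; the trimethylsiloxy member's is the lower by 2.4 kcal/mol.

Between B3LYP/def2-SVP and B3LYP-D3(BJ)/def2-SVP the two barriers move by -4.6 kcal/mol (the isobutyl member) and -5.4 kcal/mol (the trimethylsiloxy member); the trimethylsiloxy member's barrier less the isobutyl member's makes a gap of -1.6 kcal/mol before the change and of -2.4 kcal/mol after, a move of 0.8 kcal/mol.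

With 107 pairs of 124 reactions of this class counted, a barrier's move has a median size of 5.6 kcal/mol, a gap's move one of 0.3 kcal/mol, and eight of ten gaps move by no more than 0.8 kcal/mol; 55 of the pairs have a gap that is called at B3LYP/def2-SVP: at B3LYP-D3(BJ)/def2-SVP the order is kept in 50 of these, turned round in none and too close to call in 5; the count holds this pair too.

Where a further pair of the class comes in, take the gap at B3LYP/def2-SVP as the estimate of the gap at B3LYP-D3(BJ)/def2-SVP, usually to within 0.8 kcal/mol; a barrier by itself moves by 5.6 kcal/mol in the median, at least twice as far as a gap (0.3 kcal/mol); these numbers leave aside how near either level comes to the truth.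

For this pair the gap's move is 0.8 kcal/mol: within the 0.8 kcal/mol of eight in ten; the order of the two holds, with the trimethylsiloxy member the lower at B3LYP/def2-SVP as at B3LYP-D3(BJ)/def2-SVP.

How often such an estimate holds was counted on some computed cases of the class; for further cases it may hold less often.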